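`CC[C@H:2]([CH2:7]C(=O)C(F)(F)F)[O:6][C:3](SC)=[S:9]`

Trust only the drawing at the start. C2 carries an ethyl group and O6. C7 is joined to C2 and carries H7, and its other neighbour is a ketone carbon bearing a trifluoromethyl group. O6 links C2 to C3, and C3 holds the thiocarbonyl sulfur S9 and a methylthio group.

The step as drawn is `CC[C@H:2]([CH2:7]C(=O)C(F)(F)F)[O:6][C:3](SC)=[S:9]>>CC/[CH:2]=[CH:7]\C(=O)C(F)(F)F.CS[C:3](=[O:6])[SH:9]`.

The step drawn here, read from left to right, is a Chugaev elimination.

H7-S9 forms, H7-C7 breaks and C2-O6 breaks. C7-C2 rises to a double bond, O6-C3 rises to a double bond and C3-S9 drops to a single bond. At the transition state the reacting atoms form a ring of six atoms, with the ketone carbonyl group s-cis to the forming C7-C2 double bond.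

What could one foretell from this alone? The forecaster reasoned that S9 would reach back to H7 through a single cyclic transition state with no intermediate. The forecaster concluded that the path would run in one stage. It reasoned that the trifluoromethyl ketone would make H7 markedly acidic. It reasoned that the transfer of H7 to S9 should therefore run ahead of the C2-O6 cleavage. That acidity should lower the barrier relative to an unactivated hydrogen. The forecaster judged that the transition state would be central, with H7-S9 partly formed and C2-O6 partly broken.

Those are claims, so test them. Terms first: the setting, unless another is named: electronic energy, B3LYP-D3(BJ)/def2-SVP, the gas phase, with a barrier measured from the minimum at the reactant end of the path. The bond orders are of Wiberg's kind, in the IAO basis and the charges are IAO charges.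

Where does H7 stand, between C7 and S9? At 27% of the stretch of the path in which the bonds change, the electronic energy at B3LYP-D3(BJ)/def2-SVP in the gas phase is 20.4 kcal/mol above the minimum at the reactant end of the path, with H7-S9 at 2.01 Å (bond order 0.13), H7-C7 at 1.12 Å (0.76), C2-O6 at 1.67 Å (0.73).

Where along that stretch does the saddle point stand? The transition state comes at 56% of the stretch of the path in which the bonds change. The blind forecast that the transition state would be central holds: judged by how far the bond changes have come at the transition state, 51% on average (under 40% early, over 60% late), the transition state is central; the per cent of the stretch says where it lies on the way, which is another measure.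

How high is that saddle point? The calculation gives a 35.7 kcal/mol barrier above the minimum at the reactant end of the path, in electronic energy at ωB97M-V/def2-TZVP//B3LYP-D3(BJ)/def2-SVP in the gas phase. Beside it stands a 29.9 kcal/mol barrier above the minimum at the reactant end of the path, in electronic energy at B3LYP-D3(BJ)/def2-SVP in the gas phase. The blind forecast of 30.0 kcal/mol for the barrier in electronic energy above the minimum at the reactant end of the path at B3LYP-D3(BJ)/def2-SVP in the gas phase was 0.1 kcal/mol too high, which counts as a hit.

Do H7-S9, H7-C7 and C2-O6 change together, or one after the other? H7-S9 reaches half of its change at 58% of the stretch of the path in which the bonds change, H7-C7 reaches half of its change at 56% of that stretch, and C2-O6 reaches half of its change at 52% of that stretch. The blind forecast that H7-S9 would change before C2-O6 along the path has the numbers leaning against it: they put C2-O6 ahead, though not by enough on every measure for a firm call.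

And how many stages does the path have? The forecast that the path would run in one stage holds: the path runs in one stage.

Does S9 hold H7 further on? At 98% of the stretch of the path in which the bonds change, the electronic energy at B3LYP-D3(BJ)/def2-SVP in the gas phase is 13.7 kcal/mol above the minimum at the reactant end of the path, with H7-S9 at 1.36 Å (bond order 0.92), H7-C7 at 2.07 Å (0.04), C2-O6 at 2.31 Å (0.06).

The point at 98% of that stretch is not the path's end: its energy stands 12.6 kcal/mol above the minimum at the product end of the path. The calculation finds a 1.1 kcal/mol reaction energy between the minima at the two ends of the path, in electronic energy at B3LYP-D3(BJ)/def2-SVP in the gas phase.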